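`Br[C:8]#[N+:7][O-:3].c1coc([C:9]#[N:1])n1`

Bromine sits on C8 and an oxazole ring sits on C9 in the reaction as drawn, `Br[C:8]#[N+:7][O-:3].c1coc([C:9]#[N:1])n1>>Br[c:8]1[n:7][o:3][c:9](-c2ncco2)[n:1]1`. As drawn, from left to right, this step is a 1,3-dipolar cycloaddition of a nitrile oxide to a nitrile.

On the left, one molecule is bromonitrile oxide, a chain of C8, N7 and O3 behind the bromine. C8-N7 is drawn as a triple bond, N7 carries a formal plus charge and O3 a formal minus charge. The other molecule is an oxazole with a cyano group on the ring carbon between its oxygen and its nitrogen. C9 is the cyano carbon and N1 the cyano nitrogen, and N1-C9 is drawn as a triple bond.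

On the right stands one neutral molecule, an oxadiazole: a five-membered ring of C8, N7, O3, C9 and N1, joined through C9 to the oxazole. Two bonds are new. C8-N1 ties the carbon of the nitrile oxide to the nitrogen of the nitrile, and O3-C9 ties the oxygen of the nitrile oxide to the carbon of the nitrile. No pair of atoms loses its bond outright. What is gone is the two triple bonds: C8-N7 and N1-C9 are each drawn as a double bond in the new ring. The two formal charges are gone as well.

The two levels differ in how the energy is computed, not in the structures: the geometries are those of B3LYP-D3(BJ)/def2-SVP; all energies are electronic energies in the gas phase; each reaction energy is taken between the separate, relaxed molecules of the two sides. This step's reaction energy is -63.1 kcal/mol at M06-2X/def2-TZVP and -67.0 kcal/mol at ωB97M-V/def2-TZVP: the reaction energy shifts by -3.9 kcal/mol. For this class (66 counted steps), the shift has its median at -3.9 kcal/mol; -4.5 kcal/mol to -2.7 kcal/mol holds eight of ten; this step is among those counted and lies inside that span. For a further step of this class, the class's rule gives that step's reaction energy at ωB97M-V/def2-TZVP as the one at M06-2X/def2-TZVP less 3.9 kcal/mol; 1.2 kcal/mol is the margin, that span's farthest reach from its median; it is the shift's spread that the margin measures: how near either level comes to the true value is another matter. Worked on this step, -63.1 kcal/mol less 3.9 kcal/mol makes -67.0 kcal/mol: the value at ωB97M-V/def2-TZVP, to the tenth.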